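Look at the ring of six reacting atoms in this reaction: `CC1(C)[CH:1]=[CH:6][CH:2]=[CH:5]1.CNC(=O)[CH:9]=[CH2:4]>>CNC(=O)[C@@H:9]1[C@H:5]2C(C)(C)[C@H:1]([CH:6]=[CH:2]2)[CH2:4]1`. Walk round it and you meet C1, C6, C2, C5, C9 and C4. Four of these atoms come from the diene `CC1(C)[CH:1]=[CH:6][CH:2]=[CH:5]1`, where a carbon with two methyl groups ties C1 to C5 in a five-membered ring. The other two come from the dienophile `CNC(=O)[CH:9]=[CH2:4]`, which has the methylcarbamoyl group on C9 and C4 as its methylene end.

What has to change around the ring? C1-C4 forms, and C5-C9 forms. C1-C6 drops to a single bond, C2-C5 drops to a single bond, and C4-C9 drops to a single bond. C6-C2 rises to a double bond. Now read the drawing of the product: the carbon with the two methyl groups stays as a one-atom bridge between C1 and C5.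

Where, then, is the fork? Both paths make the same two bonds, and they go by different names. The endo path leads to `CNC(=O)[C@H:9]1[CH2:4][C@H:1]2[CH:6]=[CH:2][C@@H:5]1C2(C)C`, the exo path to `CNC(=O)[C@@H:9]1[CH2:4][C@H:1]2[CH:6]=[CH:2][C@@H:5]1C2(C)C`. Compare the two drawings and you find that they differ in the configuration at C9. On the endo path, the methylcarbamoyl group on the dienophile points towards the diene's two inner carbons; on the exo path, it points away from them. In both transition states the carbonyl group on C9 is s-cis, with its oxygen on the same side of its bond to C9 as the double bond C4-C9.

That leaves you with two questions. How high is the barrier on each path? And in what do the two transition states differ?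

Take the transition states. By bond order is meant the Wiberg bond order in the IAO basis, by charge the IAO charge, at B3LYP-D3(BJ)/def2-SVP. Where do they stand along their paths? The transition state is early in both paths.

Now the heights. Energies are given in electronic energy at ωB97M-V/def2-TZVP//B3LYP-D3(BJ)/def2-SVP in the gas phase and a barrier is counted from the separated molecules, unless something else is named. Set the two paths side by side: from the endo path to the exo path the barrier in electronic energy above the separated molecules at ωB97M-V/def2-TZVP//B3LYP-D3(BJ)/def2-SVP in the gas phase goes up by 4.5 kcal/mol, from 16.6 kcal/mol to 21.1 kcal/mol. What verdict do these barriers give you? The endo path is favoured over the exo path, of the paths computed.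

Turn next from the saddle points to the products, where the reaction energy in electronic energy between the separate, relaxed molecules of the two sides at ωB97M-V/def2-TZVP//B3LYP-D3(BJ)/def2-SVP in the gas phase on the endo path, -29.5 kcal/mol, and that on the exo path, -29.1 kcal/mol, are about the same.

And the transition states themselves? Ask how far the forming bonds have come and what charges C1, C5, C4 and C9 carry: the two paths are about the same in the mean share of their change in bond order that the two forming bonds have made, the charge on C1, the charge on C5, the charge on C4, the charge on C9 and the synchronicity, all at the transition state.

Last, set the gap you have just seen beside a second pair of barriers: the barrier in electronic energy above the separated molecules at B3LYP-D3(BJ)/def2-SVP in the gas phase on the exo path, 14.4 kcal/mol, is higher than that on the endo path, 11.2 kcal/mol.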